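Open your notes on this case and cover the numbers. The forecaster could see the structures, the bonds that change, the level and the medium. It could see no number of the calculation. You start from the same place, so take a look at the drawing.

The reaction is `C/[CH:7]=[CH:2]\[CH:3]=[CH2:4].c1coc([CH:9]=[O:6])n1>>C[C@H:7]1[CH:2]=[CH:3][CH2:4][C@@H:9](c2ncco2)[O:6]1`.

The step drawn here, read from left to right, is a hetero-Diels-Alder reaction of a diene with a heterodienophile.

Partner A is `[CH2:4]=[CH:3]/[CH:2]=[CH:7]\C`, which bears C2, C3, C4 and C7, and partner B is `[O:6]=[CH:9]c1ncco1`, which bears O6 and C9.

What can you read off the drawing? The chain of partner A runs C7, C2, C3, C4, with double bonds at C2-C7 and C4-C3 and a single bond at C3-C2. C7 carries a methyl group, and C4 is a bare methylene end. In partner B, C9 is the aldehyde carbon, double-bonded to O6, and it bears the oxazole ring. Two bonds form, C4-C9 and C7-O6, and a ring of six atoms closes. C9-O6 drops to a single bond, C2-C7 and C4-C3 drop to single bonds, and C3-C2 rises to a double bond. This path is the exo one.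

What would you make of that with no computer at hand? The forecaster reasoned that the oxazole ring would pull density out of the carbonyl group and would make the aldehyde a keener reaction partner. It reasoned that the methyl group on C7 would make the reactive shape of the diene cost energy and would raise the barrier. A figure for the barrier was expected from weighing these two effects against each other. The forecaster also reasoned that C9 would bond to the bare end C4 in the lead. The oxygen was expected to lag at the methyl-bearing C7, so one new bond should be short at the saddle point and the other should be long. The forecaster concluded that bond lengths intermediate overall would mean a central transition state.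

Now uncover the calculation. Is there one saddle point to speak of? The search ends on a structure with a single imaginary frequency of 502i cm-1, and the path has a single stage.

How high is the climb? One convention comes in here: unless something else is named, barriers are counted from the separated molecules and given in electronic energy, in the gas phase, at PBE0-D3(BJ)/def2-TZVP//B3LYP-D3(BJ)/def2-SVP. The calculation begins with a barrier that comes to 21.0 kcal/mol above the separated molecules, in electronic energy at B3LYP-D3(BJ)/def2-SVP in the gas phase. And what is that figure built from? The 31.0 kcal/mol of electronic energy to distort partner A, the 13.1 kcal/mol of electronic energy to distort partner B and the electronic interaction energy of -23.1 kcal/mol between them add up to the barrier of 21.0 kcal/mol in electronic energy above the separated molecules at B3LYP-D3(BJ)/def2-SVP in the gas phase.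

Turn next to the frontier orbitals. Partner A has the HOMO of partner A at -6.3 eV at B3LYP-D3(BJ)/def2-SVP and the LUMO of partner A at -0.8 eV at B3LYP-D3(BJ)/def2-SVP. Partner B has the HOMO of partner B at -7.5 eV at B3LYP-D3(BJ)/def2-SVP and the LUMO of partner B at -2.3 eV at B3LYP-D3(BJ)/def2-SVP. Pair them up crosswise and you get this: the gap from the HOMO of partner B to the LUMO of partner A at B3LYP-D3(BJ)/def2-SVP, 6.8 eV, is larger than the gap from the HOMO of partner A to the LUMO of partner B at B3LYP-D3(BJ)/def2-SVP, 4.0 eV.

The main figure for the climb is a barrier that comes to 22.5 kcal/mol above the separated molecules, in electronic energy at PBE0-D3(BJ)/def2-TZVP//B3LYP-D3(BJ)/def2-SVP in the gas phase. The blind forecast of 24.0 kcal/mol for the barrier in electronic energy above the separated molecules at PBE0-D3(BJ)/def2-TZVP//B3LYP-D3(BJ)/def2-SVP in the gas phase was 1.5 kcal/mol too high, which counts as a hit.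

At the other end of the step stands a reaction energy of -31.2 kcal/mol between the separate, relaxed molecules of the two sides, in electronic energy at PBE0-D3(BJ)/def2-TZVP//B3LYP-D3(BJ)/def2-SVP in the gas phase.

What does the saddle point look like? The optimised structure has C4-C9 at 2.14 Å at the transition state; the forecast of 2.05 Å for C4-C9 was 0.09 Å too short, which counts as a hit. Then comes C7-O6 at 2.00 Å. The forecast of 2.45 Å for C7-O6 was 0.45 Å too long. For scale, take C4-C9 at 1.53 Å at the product end of the path and C7-O6 at 1.43 Å.

Two more measures are needed now: by bond order is meant the Wiberg bond order in the IAO basis, by charge the IAO charge, at B3LYP-D3(BJ)/def2-SVP.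

Where has the charge gone? Partner A has given up 0.26 e of charge at the transition state, and partner B has taken up 0.26 e of charge at the transition state. Look at the carbonyl group: you go from -0.35 e on O6 at the reactant end of the path to -0.42 e on O6 at the transition state. Its carbon goes from 0.24 e on C9 at the reactant end of the path to 0.13 e on C9 at the transition state.

And the bonds themselves? The two new ones show a bond order of 0.41 for C4-C9 and a bond order of 0.36 for C7-O6. Along the old chain you find a bond order of 1.46 for C3-C2, a bond order of 1.42 for C4-C3 and a bond order of 1.38 for C2-C7. The carbonyl group stands at a bond order of 1.44 for C9-O6.

How far has each new bond come? C4-C9 has made 42% of its change in bond order, and C7-O6 has made 38% of its change in bond order. Along the path C4-C9 and C7-O6 change together, and at the transition state, C4-C9 and C7-O6 are about equally far along. On average the two forming bonds stand at 40% of their change in bond order at the transition state. The blind forecast that the transition state would be central does not hold: the transition state is early.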